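Look first at what sits around the reacting atoms in `C/[N:5]=[C:6](\C(F)(F)F)[O:9][c:1]1ccc(C2CC2)cc1>>C[N:5]([C:6](C(F)(F)F)=[O:9])[c:1]1ccc(C2CC2)cc1`. C1 is a carbon of a benzene ring that carries a cyclopropyl group in the para position. O9 links C1 to C6, C6 bears a trifluoromethyl group and a double bond to N5, and N5 carries a methyl group. As drawn, from left to right, this step is a Chapman rearrangement. What has to change? C1-N5 forms and C1-O9 breaks in the same step, while O9-C6 rises to a double bond and C6-N5 drops to a single bond.

How costly should that be? The forecaster pictured N5 attacking C1 with O9 departing from the same carbon. It reasoned that poor orbital overlap and negative charge on the ring would make this costly. The forecaster thought the cyclopropyl group would work against that charge. The forecaster argued that the trifluoromethyl group would make N5 a weaker nucleophile. The forecaster judged that the substituents would help little. For the overall change, the forecaster expected a clear gain in energy from forming the amide with its strong carbon-oxygen double bond. It reasoned that the trifluoromethyl group would temper that gain.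

Now to the calculation. Energies are given in electronic energy at ωB97M-V/def2-TZVP//B3LYP-D3(BJ)/def2-SVP in the gas phase, unless something else is named, and a barrier is counted from the reactant at its lowest located minimum. How high is the climb? The calculation arrives at a barrier in electronic energy above the reactant at its lowest located minimum at ωB97M-V/def2-TZVP//B3LYP-D3(BJ)/def2-SVP in the gas phase that comes to 44.6 kcal/mol. The blind forecast of 42.0 kcal/mol for the barrier in electronic energy above the reactant at its lowest located minimum at ωB97M-V/def2-TZVP//B3LYP-D3(BJ)/def2-SVP in the gas phase came out 2.6 kcal/mol too low.

Now walk through the kinds of energy. Next in line stands a barrier in electronic energy with zero-point energy above the reactant at its lowest located minimum at ωB97M-V/def2-TZVP//B3LYP-D3(BJ)/def2-SVP in the gas phase that comes to 42.7 kcal/mol. Enthalpy brings a barrier in enthalpy above the reactant at its lowest located minimum at ωB97M-V/def2-TZVP//B3LYP-D3(BJ)/def2-SVP in the gas phase that comes to 42.7 kcal/mol. The free energy of activation is the difference in Gibbs free energy between the saddle point and the reactant, the quantity that enters the rate of the step. Here you find a barrier in free energy (harmonic, 1 atm) above the reactant at its lowest located minimum at ωB97M-V/def2-TZVP//B3LYP-D3(BJ)/def2-SVP in the gas phase that comes to 42.9 kcal/mol. What about the low modes? You then read a barrier in free energy (low modes after Grimme, 1 atm) above the reactant at its lowest located minimum at ωB97M-V/def2-TZVP//B3LYP-D3(BJ)/def2-SVP in the gas phase that comes to 42.8 kcal/mol. And the standard state? The harmonic treatment offers a barrier in free energy (harmonic, 1 M) above the reactant at its lowest located minimum at ωB97M-V/def2-TZVP//B3LYP-D3(BJ)/def2-SVP in the gas phase that comes to 42.9 kcal/mol, and the Grimme treatment offers a barrier in free energy (low modes after Grimme, 1 M) above the reactant at its lowest located minimum at ωB97M-V/def2-TZVP//B3LYP-D3(BJ)/def2-SVP in the gas phase that comes to 42.8 kcal/mol.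

Next, keep the geometries and swap the method. Keeping the structures of the saddle point and of the minima on both sides as B3LYP-D3(BJ)/def2-SVP gave them, the barrier in electronic energy above the reactant at its lowest located minimum in the gas phase is 44.5 kcal/mol at B3LYP-D3(BJ)/def2-SVP, 48.6 kcal/mol at M06-2X/def2-TZVP, 44.7 kcal/mol at PBE0-D3(BJ)/def2-SVP and 44.6 kcal/mol at ωB97M-V/def2-TZVP. Set beside the geometry's own method, in electronic energy in the gas phase, the change from B3LYP-D3(BJ)/def2-SVP to M06-2X/def2-TZVP//B3LYP-D3(BJ)/def2-SVP raises the barrier, counted from the reactant at its lowest located minimum, by 4.1 kcal/mol. Also, in electronic energy in the gas phase, the change from B3LYP-D3(BJ)/def2-SVP to PBE0-D3(BJ)/def2-SVP//B3LYP-D3(BJ)/def2-SVP moves the barrier, counted from the reactant at its lowest located minimum, by 0.2 kcal/mol, which counts as about the same.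

One more set of shifts comes last. Start here: going from the gas phase to a conductor-like polarizable continuum model of acetonitrile at B3LYP-D3(BJ)/def2-SVP, in electronic energy, lowers the barrier, counted from the reactant at its lowest located minimum, by 1.8 kcal/mol. Next, going from the gas phase to the SMD (solvation model based on density) continuum model of acetonitrile at B3LYP-D3(BJ)/def2-SVP, in electronic energy, lowers the barrier, counted from the reactant at its lowest located minimum, by 2.2 kcal/mol. Then, going from the gas phase to a conductor-like polarizable continuum model of toluene at B3LYP-D3(BJ)/def2-SVP, in electronic energy, moves the barrier, counted from the reactant at its lowest located minimum, by 1.0 kcal/mol, which counts as about the same. Finally, going from the gas phase to the SMD (solvation model based on density) continuum model of toluene at B3LYP-D3(BJ)/def2-SVP, in electronic energy, lowers the barrier, counted from the reactant at its lowest located minimum, by 1.2 kcal/mol.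

Where does the step lead? The path closes with a reaction energy of -19.5 kcal/mol in electronic energy between the minima at the two ends of the path at B3LYP-D3(BJ)/def2-SVP in the gas phase. It also shows a reaction energy of -18.2 kcal/mol in electronic energy between the minima at the two ends of the path at ωB97M-V/def2-TZVP//B3LYP-D3(BJ)/def2-SVP in the gas phase. The balance stands at a reaction energy of -22.1 kcal/mol in electronic energy between the separate, relaxed molecules of the two sides at ωB97M-V/def2-TZVP//B3LYP-D3(BJ)/def2-SVP in the gas phase. The blind forecast of -17.0 kcal/mol for the reaction energy in electronic energy between the separate, relaxed molecules of the two sides at ωB97M-V/def2-TZVP//B3LYP-D3(BJ)/def2-SVP in the gas phase came out 5.1 kcal/mol too high.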